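The ring to watch has five atoms, and it is built from two molecules: `CC[C:6]#[N+:7][O-:8].C/[CH:4]=[N:1]/C>>CC[C:6]1=[N:7][O:8][C@@H:4](C)[N:1]1C`. Three of the five, C6, N7 and O8, come from the left-hand molecule, where C6 carries the ethyl group, N7 a formal plus charge and O8 a formal minus charge. The other two, C4 and N1, come from the second molecule, where each carries a methyl group and the two are joined by a double bond. As drawn, from left to right, this step is a 1,3-dipolar cycloaddition of a nitrile oxide to an imine.

Two bonds form, C6-N1 and O8-C4, and the ring closes. N1-C4 drops to a single bond, C6-N7 drops from a triple to a double bond, and the formal charges are gone on the right-hand side. How high is the climb to that saddle point? From where is it counted, and by which method?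

To put a figure on it, one convention comes first: unless something else is named, an energy here is an electronic energy at ωB97M-V/def2-TZVP on geometries from B3LYP-D3(BJ)/def2-SVP in the gas phase and a barrier is counted from the separated molecules. The calculation gives a 10.3 kcal/mol barrier at ωB97M-V/def2-TZVP//B3LYP-D3(BJ)/def2-SVP in the gas phase, in electronic energy, above the separated molecules.

The two partners also form a complex, and that minimum is a starting point of its own. The same saddle point carries a 16.5 kcal/mol barrier at ωB97M-V/def2-TZVP//B3LYP-D3(BJ)/def2-SVP in the gas phase, in electronic energy, above the complex of the two partners. How far apart do the two starting points lie at the level of the geometries? Counted from the complex of the two partners the barrier in electronic energy at B3LYP-D3(BJ)/def2-SVP in the gas phase is 8.6 kcal/mol higher than counted from the separated molecules. One caution: in a basis of this size each partner borrows the other's basis functions once the two are close, which lowers the complex and the transition state by a few kcal/mol against the separated molecules (basis-set superposition).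

Now keep the structures and change the method. Level after level on the same structures (the saddle point and the minima on both sides, from B3LYP-D3(BJ)/def2-SVP), the barrier in electronic energy above the separated molecules in the gas phase reads 6.6 kcal/mol at B3LYP-D3(BJ)/def2-SVP, 6.0 kcal/mol at B3LYP-D3(BJ)/6-31G(d), 12.7 kcal/mol at ωB97X-D/def2-TZVP and 10.3 kcal/mol at ωB97M-V/def2-TZVP. What does each change of method do to the number? Set against B3LYP-D3(BJ)/def2-SVP, B3LYP-D3(BJ)/6-31G(d)//B3LYP-D3(BJ)/def2-SVP moves the barrier, counted from the separated molecules, by 0.6 kcal/mol: the two values count as about the same; both barriers are in electronic energy in the gas phase. The other comparison with the same reference is this one: set against B3LYP-D3(BJ)/def2-SVP, ωB97X-D/def2-TZVP//B3LYP-D3(BJ)/def2-SVP raises the barrier, counted from the separated molecules, by 6.1 kcal/mol; both barriers are in electronic energy in the gas phase.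

Last comes the surrounding medium, with two continuum models for each of two solvents. Take the first solvent. At B3LYP-D3(BJ)/def2-SVP, in electronic energy, a conductor-like polarizable continuum model of toluene in place of the gas phase raises the barrier, counted from the separated molecules, by 1.1 kcal/mol. Its second model comes next. At B3LYP-D3(BJ)/def2-SVP, in electronic energy, the SMD (solvation model based on density) continuum model of toluene in place of the gas phase raises the barrier, counted from the separated molecules, by 1.5 kcal/mol. Then comes the second solvent. At B3LYP-D3(BJ)/def2-SVP, in electronic energy, a conductor-like polarizable continuum model of acetonitrile in place of the gas phase raises the barrier, counted from the separated molecules, by 2.1 kcal/mol. Its second model closes the series. At B3LYP-D3(BJ)/def2-SVP, in electronic energy, the SMD (solvation model based on density) continuum model of acetonitrile in place of the gas phase raises the barrier, counted from the separated molecules, by 2.0 kcal/mol.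

Where does the step lead? The ring closure has a reaction energy of -32.4 kcal/mol at B3LYP-D3(BJ)/def2-SVP in the gas phase, in electronic energy, between the minima at the two ends of the path. The same path has a reaction energy of -39.9 kcal/mol at ωB97M-V/def2-TZVP//B3LYP-D3(BJ)/def2-SVP in the gas phase, in electronic energy, between the minima at the two ends of the path.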